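In the reaction as drawn, `C[Si](C)(C)[C@H:1]([CH2:7][CH:6]=[CH2:8])[C:2](F)=[CH2:3]>>C[Si](C)(C)/[CH:1]=[C:2](/F)[CH2:3][CH2:8][CH:6]=[CH2:7]`, a trimethylsilyl group sits on C1 and a fluorine sits on the neighbouring C2. C1 also carries the three-carbon arm of C7, C6 and C8, while C2 is joined to the methylene end C3. The step drawn here, read from left to right, is a Cope rearrangement. As drawn, C1-C7 breaks and C8-C3 forms, C6-C7 and C1-C2 each rise to a double bond, and C8-C6 and C2-C3 each drop to a single bond. At the transition state the reacting atoms form a ring of six atoms, in a chair.

The forecaster reasoned from the barrier of the unsubstituted parent diene. It reasoned that the silicon group on C1 would weaken the breaking bond. It expected that group to stabilize the partial radical or positive character there. It reasoned that the fluorine on C2 would donate lone-pair density into the allylic system. It expected a barrier somewhat below the parent value. For the far end of the step, it reasoned that a more substituted alkene would be better stabilized. It expected the change from an allylsilane to a vinylsilane to push the same way. The forecaster expected a moderately downhill step.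

The setting, unless another is named: electronic energy, ωB97M-V/def2-TZVP//B3LYP-D3(BJ)/def2-SVP, the gas phase, with a barrier measured from the reactant at its lowest located minimum. The calculation gives a 37.8 kcal/mol barrier at ωB97M-V/def2-TZVP//B3LYP-D3(BJ)/def2-SVP in the gas phase, in electronic energy, above the reactant at its lowest located minimum. The blind forecast of 30.0 kcal/mol for the barrier in electronic energy above the reactant at its lowest located minimum at ωB97M-V/def2-TZVP//B3LYP-D3(BJ)/def2-SVP in the gas phase turned out 7.8 kcal/mol too low.

That figure is one of several for the same saddle point. With zero-point energy included, the climb comes out as a 37.0 kcal/mol barrier at ωB97M-V/def2-TZVP//B3LYP-D3(BJ)/def2-SVP in the gas phase, in electronic energy with zero-point energy, above the reactant at its lowest located minimum. Enthalpy brings a 36.4 kcal/mol barrier at ωB97M-V/def2-TZVP//B3LYP-D3(BJ)/def2-SVP in the gas phase, in enthalpy, above the reactant at its lowest located minimum. Free energy in its harmonic form stands at a 37.8 kcal/mol barrier at ωB97M-V/def2-TZVP//B3LYP-D3(BJ)/def2-SVP in the gas phase, in free energy (harmonic, 1 atm), above the reactant at its lowest located minimum.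

The treatment of low modes after Grimme gives each vibration an entropy between that of a harmonic oscillator and that of a free rotor, closer to the rotor the softer the vibration, while zero-point energy and enthalpy stay harmonic. That treatment yields a 37.6 kcal/mol barrier at ωB97M-V/def2-TZVP//B3LYP-D3(BJ)/def2-SVP in the gas phase, in free energy (low modes after Grimme, 1 atm), above the reactant at its lowest located minimum. The standard state is the last thing to vary: the harmonic treatment gives a 37.8 kcal/mol barrier at ωB97M-V/def2-TZVP//B3LYP-D3(BJ)/def2-SVP in the gas phase, in free energy (harmonic, 1 M), above the reactant at its lowest located minimum, and the low-mode treatment gives a 37.6 kcal/mol barrier at ωB97M-V/def2-TZVP//B3LYP-D3(BJ)/def2-SVP in the gas phase, in free energy (low modes after Grimme, 1 M), above the reactant at its lowest located minimum.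

Every barrier so far shares one starting point. A second starting point is available, and from it the calculation arrives at a 34.7 kcal/mol barrier at ωB97M-V/def2-TZVP//B3LYP-D3(BJ)/def2-SVP in the gas phase, in electronic energy, above the minimum at the reactant end of the path.

What remains is where the step leads. The step ends with a -5.2 kcal/mol reaction energy at B3LYP-D3(BJ)/def2-SVP in the gas phase, in electronic energy, between the minima at the two ends of the path. Next comes a -5.3 kcal/mol reaction energy at ωB97M-V/def2-TZVP//B3LYP-D3(BJ)/def2-SVP in the gas phase, in electronic energy, between the minima at the two ends of the path. The final count shows a -2.4 kcal/mol reaction energy at ωB97M-V/def2-TZVP//B3LYP-D3(BJ)/def2-SVP in the gas phase, in electronic energy, between the reactant and the product, each at its lowest located minimum. The blind forecast of -6.0 kcal/mol for the reaction energy in electronic energy between the reactant and the product, each at its lowest located minimum at ωB97M-V/def2-TZVP//B3LYP-D3(BJ)/def2-SVP in the gas phase turned out 3.6 kcal/mol too low.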